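Start with what the drawing can vouch for: `FC(F)(F)[C:4]#[N+:7][O-:5].C[C@H](Br)[CH:8]=[O:6]>>C[C@H](Br)[C@H:8]1[O:5][N:7]=[C:4](C(F)(F)F)[O:6]1`. C4 carries the trifluoromethyl group and is triply bonded to N7, and N7 holds O5. In the other molecule C8 is the carbonyl carbon, doubly bonded to O6, and the carbon next to it bears a bromine atom, a methyl group and a hydrogen. In the product C4, O6, C8, O5 and N7 make a ring of five atoms. Two bonds form, C4-O6 and O5-C8, while C4-N7 drops to a double bond and O6-C8 drops to a single bond.

As drawn, from left to right, this step is a 1,3-dipolar cycloaddition of a nitrile oxide to a carbonyl group.

What has to be known before a barrier can be trusted as a number? Where was the geometry found, how high is the barrier there, and what does each further level make of that same saddle point? The saddle point and the minima on both sides were optimised at B3LYP-D3(BJ)/def2-SVP, and at the saddle point the reacting atoms form a ring of five atoms. Each remaining level is a single point on those geometries.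

Barriers are counted from the separated molecules; unless something else is named they are given in electronic energy, in the gas phase, at B3LYP-D3(BJ)/def2-SVP. How high is the step at the geometry's own level? The calculation finds a barrier in electronic energy above the separated molecules at B3LYP-D3(BJ)/def2-SVP in the gas phase that comes to 10.4 kcal/mol. And what separates the two sides of the reaction? Here there stands a reaction energy of -35.3 kcal/mol in electronic energy between the separate, relaxed molecules of the two sides at B3LYP-D3(BJ)/def2-SVP in the gas phase.

A sceptic now asks what belongs to the dispersion term in that level. Next comes B3LYP/def2-SVP, the same level stripped of that term, and it shows a barrier in electronic energy above the separated molecules at B3LYP/def2-SVP//B3LYP-D3(BJ)/def2-SVP in the gas phase that comes to 16.2 kcal/mol. At B3LYP-D3(BJ)/def2-SVP, in electronic energy, the D3(BJ) dispersion term lowers the barrier, counted from the separated molecules, by 5.8 kcal/mol. For the two sides of the reaction there is a reaction energy of -29.7 kcal/mol in electronic energy between the separate, relaxed molecules of the two sides at B3LYP/def2-SVP//B3LYP-D3(BJ)/def2-SVP in the gas phase.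

What happens to the number under another functional and another basis set? On those same geometries there stands a barrier in electronic energy above the separated molecules at M06-2X/6-31G(d)//B3LYP-D3(BJ)/def2-SVP in the gas phase that comes to 12.0 kcal/mol. In electronic energy in the gas phase, the change from B3LYP-D3(BJ)/def2-SVP to M06-2X/6-31G(d)//B3LYP-D3(BJ)/def2-SVP raises the barrier, counted from the separated molecules, by 1.6 kcal/mol. The two sides of the reaction stand at a reaction energy of -48.9 kcal/mol in electronic energy between the separate, relaxed molecules of the two sides at M06-2X/6-31G(d)//B3LYP-D3(BJ)/def2-SVP in the gas phase.

One functional and one basis set remain to be asked. The calculation arrives at a barrier in electronic energy above the separated molecules at ωB97X-D/def2-TZVP//B3LYP-D3(BJ)/def2-SVP in the gas phase that comes to 16.4 kcal/mol. In electronic energy in the gas phase, the change from B3LYP-D3(BJ)/def2-SVP to ωB97X-D/def2-TZVP//B3LYP-D3(BJ)/def2-SVP raises the barrier, counted from the separated molecules, by 6.0 kcal/mol. For the two sides of the reaction the answer is a reaction energy of -37.8 kcal/mol in electronic energy between the separate, relaxed molecules of the two sides at ωB97X-D/def2-TZVP//B3LYP-D3(BJ)/def2-SVP in the gas phase.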